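`O=[C:7]1[CH:1]=[C:9](c2cccnc2)[C@H:8]1Cl`

Start with what sits around the four-membered ring. C7 is the carbonyl carbon, C1 next to it bears a hydrogen, and C9 bears the pyridyl ring. C8, with its chlorine and one hydrogen, sits between C9 and C7. The step as drawn is `O=[C:7]1[CH:1]=[C:9](c2cccnc2)[C@H:8]1Cl>>O=[C:7]=[CH:1]/[C:9](c1cccnc1)=[CH:8]/Cl`.

As drawn, from left to right, this step is an electrocyclic ring opening of a cyclobutenone to a vinylketene.

Reading across the arrow, C7-C8 breaks. C7-C1 rises to a double bond, C9-C8 rises to a double bond, and C1-C9 drops to a single bond. In the product the chlorine stays on C8, the pyridyl ring stays on C9, and C7 keeps its oxygen.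

The forecaster reasoned that outward rotation of the chlorine should trim the barrier compared with the parent cyclobutenone. It reasoned that conjugation of the pyridyl ring should trim the barrier further. The forecaster argued that opening the ring should pay for forming a less stable ketene, and it expected the product to lie above the reactant.

Now for the figures. Energies are given in electronic energy at ωB97M-V/def2-TZVP//B3LYP-D3(BJ)/def2-SVP in the gas phase, unless something else is named, and a barrier is counted from the reactant at its lowest located minimum. The calculation gives a barrier of 26.2 kcal/mol in electronic energy above the reactant at its lowest located minimum at ωB97M-V/def2-TZVP//B3LYP-D3(BJ)/def2-SVP in the gas phase. The blind forecast of 27.0 kcal/mol for the barrier in electronic energy above the reactant at its lowest located minimum at ωB97M-V/def2-TZVP//B3LYP-D3(BJ)/def2-SVP in the gas phase came out 0.8 kcal/mol too high, which counts as a hit.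

That is the bare count, and a chemist planning a reaction will meet other versions of it. With zero-point energy, the entry is a barrier of 24.5 kcal/mol in electronic energy with zero-point energy above the reactant at its lowest located minimum at ωB97M-V/def2-TZVP//B3LYP-D3(BJ)/def2-SVP in the gas phase. Enthalpy comes next, with a barrier of 24.5 kcal/mol in enthalpy above the reactant at its lowest located minimum at ωB97M-V/def2-TZVP//B3LYP-D3(BJ)/def2-SVP in the gas phase. The free energy entry is a barrier of 24.5 kcal/mol in free energy (harmonic, 1 atm) above the reactant at its lowest located minimum at ωB97M-V/def2-TZVP//B3LYP-D3(BJ)/def2-SVP in the gas phase. Treating the low modes another way gives a barrier of 24.5 kcal/mol in free energy (low modes after Grimme, 1 atm) above the reactant at its lowest located minimum at ωB97M-V/def2-TZVP//B3LYP-D3(BJ)/def2-SVP in the gas phase.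

The standard state is the reference concentration assigned to each dissolved species when its free energy is counted. On that footing, the harmonic entry is a barrier of 24.5 kcal/mol in free energy (harmonic, 1 M) above the reactant at its lowest located minimum at ωB97M-V/def2-TZVP//B3LYP-D3(BJ)/def2-SVP in the gas phase. The low-mode entry is a barrier of 24.5 kcal/mol in free energy (low modes after Grimme, 1 M) above the reactant at its lowest located minimum at ωB97M-V/def2-TZVP//B3LYP-D3(BJ)/def2-SVP in the gas phase.

Now keep the structures and change only the method. With the saddle point and the minima on both sides kept as optimised at B3LYP-D3(BJ)/def2-SVP, the barrier in electronic energy above the reactant at its lowest located minimum in the gas phase comes to 23.5 kcal/mol at B3LYP-D3(BJ)/def2-SVP, 24.4 kcal/mol at B3LYP/6-31G(d), 22.1 kcal/mol at B3LYP-D3(BJ)/def2-TZVP, 26.0 kcal/mol at M06-2X/6-311+G(d,p) and 26.2 kcal/mol at ωB97M-V/def2-TZVP. Set against the geometry's own level, in electronic energy in the gas phase, the change from B3LYP-D3(BJ)/def2-SVP to B3LYP-D3(BJ)/def2-TZVP//B3LYP-D3(BJ)/def2-SVP lowers the barrier, counted from the reactant at its lowest located minimum, by 1.4 kcal/mol. On the same comparison, in electronic energy in the gas phase, the change from B3LYP-D3(BJ)/def2-SVP to B3LYP/6-31G(d)//B3LYP-D3(BJ)/def2-SVP moves the barrier, counted from the reactant at its lowest located minimum, by 1.0 kcal/mol, which counts as about the same. The remaining comparison is this: in electronic energy in the gas phase, the change from B3LYP-D3(BJ)/def2-SVP to M06-2X/6-311+G(d,p)//B3LYP-D3(BJ)/def2-SVP raises the barrier, counted from the reactant at its lowest located minimum, by 2.5 kcal/mol.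

Solvent comes last, as a continuum around the molecule. Going from the gas phase to a conductor-like polarizable continuum model of acetonitrile at B3LYP-D3(BJ)/def2-SVP, in electronic energy, raises the barrier, counted from the reactant at its lowest located minimum, by 1.8 kcal/mol. A second model of that solvent has its own figure: going from the gas phase to the SMD (solvation model based on density) continuum model of acetonitrile at B3LYP-D3(BJ)/def2-SVP, in electronic energy, raises the barrier, counted from the reactant at its lowest located minimum, by 2.3 kcal/mol. A different solvent closes the comparison: going from the gas phase to the SMD (solvation model based on density) continuum model of toluene at B3LYP-D3(BJ)/def2-SVP, in electronic energy, raises the barrier, counted from the reactant at its lowest located minimum, by 1.6 kcal/mol.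

That leaves where the step leads. The path ends with a reaction energy in electronic energy between the minima at the two ends of the path at ωB97M-V/def2-TZVP//B3LYP-D3(BJ)/def2-SVP in the gas phase that comes to 3.2 kcal/mol. The geometry's own level has a reaction energy in electronic energy between the minima at the two ends of the path at B3LYP-D3(BJ)/def2-SVP in the gas phase that comes to 2.1 kcal/mol. The calculation also shows a reaction energy in electronic energy between the separate, relaxed molecules of the two sides at ωB97M-V/def2-TZVP//B3LYP-D3(BJ)/def2-SVP in the gas phase that comes to 2.0 kcal/mol. The blind forecast of 4.0 kcal/mol for the reaction energy in electronic energy between the separate, relaxed molecules of the two sides at ωB97M-V/def2-TZVP//B3LYP-D3(BJ)/def2-SVP in the gas phase came out 2.0 kcal/mol too high, which counts as a hit.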